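`CO[C:4]([O:3][CH2:5][C:2](F)=[CH2:7])=[CH2:9]`

Student: What changes in this rearrangement when the group on C2 is fluoro in one reaction and 4-pyridyl in the other?

Tutor: Let us begin with what stays the same. Both reactions start from a chain in which O3 links C4 to C5, and C4 carries a methoxy group and a methylene end, C9. The same six atoms react in both: C9, C4, O3, C5, C2 and C7. Here is the fluoro member, with those atoms labelled: `CO[C:4]([O:3][CH2:5][C:2](F)=[CH2:7])=[CH2:9]>>CO[C:4](=[O:3])[CH2:9][CH2:7][C:2](F)=[CH2:5]`. And here is the 4-pyridyl member: `CO[C:4](=[CH2:9])[O:3][CH2:5][C:2](c1ccncc1)=[CH2:7]>>CO[C:4]([CH2:9][CH2:7][C:2](c1ccncc1)=[CH2:5])=[O:3]`. Read either drawing from left to right. C9-C7 forms and O3-C5 breaks. As the drawing goes on, C4-O3 rises to a double bond, C9-C4 drops to a single bond, C2-C7 drops to a single bond and C5-C2 rises to a double bond. Both products are esters with a new methylene end at C5.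

Only one thing differs, the group on C2. As drawn, C2 gains no bond and loses none. Its two neighbours do: C7 takes up the new bond and C5 gives up the old one. The group therefore stands next to both ends of the change.

That leaves three questions. How high is the barrier in each member? How long are the new bond and the old one at each transition state? And where does each step end?

Before any number, a word on the ground rules: here the level is ωB97M-V/def2-TZVP//B3LYP-D3(BJ)/def2-SVP in the gas phase, energies are told in electronic energy and a barrier is measured from the reactant at its lowest located minimum, save where something else is named. In the calculation, from the 4-pyridyl member to the fluoro member the barrier in electronic energy above the reactant at its lowest located minimum at ωB97M-V/def2-TZVP//B3LYP-D3(BJ)/def2-SVP in the gas phase goes up by 3.2 kcal/mol, from 23.9 kcal/mol to 27.1 kcal/mol.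

Keep that pair of barriers in mind and open the two transition states. Begin at C7, one neighbour of C2, with the new bond. How long is C9-C7 at each saddle point? In the optimised structures, C9-C7 at the transition state of the fluoro member, 2.45 Å, is longer than that bond at the transition state of the 4-pyridyl member, 2.33 Å.

Now go to the other neighbour of C2, at C5. How long is O3-C5 there? The computed geometries have it this way: O3-C5 at the transition state of the fluoro member, 1.84 Å, is longer than that bond at the transition state of the 4-pyridyl member, 1.77 Å.

Lengths are one measure, and bond orders are another. For those, the bond orders are of Wiberg's kind, in the IAO basis, at B3LYP-D3(BJ)/def2-SVP. How far have the forming and breaking bonds come in each member? Here the mean share of their change in bond order that the two forming and breaking bonds have made at the transition state of the 4-pyridyl member, 36%, and that at the transition state of the fluoro member, 36%, are about the same. Which of the two bonds is further along in the fluoro member? O3-C5 is further along than C9-C7 at the transition state of the fluoro member. How evenly do the two bonds change? Put side by side, the synchronicity at the transition state of the fluoro member, 0.72, is smaller than that at the transition state of the 4-pyridyl member, 0.88. And where on the path do these saddle points stand? The transition state is early in both members.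

Now the far end of the path, our third question. Where does each step finish? From reactant to product, the reaction energy in electronic energy between the reactant and the product, each at its lowest located minimum at ωB97M-V/def2-TZVP//B3LYP-D3(BJ)/def2-SVP in the gas phase for the 4-pyridyl member, -37.2 kcal/mol, is higher than that for the fluoro member, -38.4 kcal/mol.

One question remains, and the whole comparison has been heading for it. Does the barrier go along with the C9-C7 distance at the transition state?

In this pair the lower barrier in electronic energy above the reactant at its lowest located minimum at ωB97M-V/def2-TZVP//B3LYP-D3(BJ)/def2-SVP in the gas phase goes with the shorter C9-C7 distance at the transition state.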